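`Br[C:3]([CH:5]=[CH2:2])=[CH2:4].C[C:7]([N+](=O)[O-])=[CH2:1]`

Two new carbon-carbon bonds have to be made: C2-C1 forms between a methylene end of the diene and the methylene end of the alkene, and C4-C7 forms between the other methylene end of the diene and the substituted carbon of the alkene. Nothing in the drawn structures is broken outright. C2-C5 drops to a single bond, C3-C4 drops to a single bond, C1-C7 drops to a single bond, and C5-C3 rises to a double bond. The whole change is written `Br[C:3]([CH:5]=[CH2:2])=[CH2:4].C[C:7]([N+](=O)[O-])=[CH2:1]>>C[C@:7]1([N+](=O)[O-])[CH2:4][C:3](Br)=[CH:5][CH2:2][CH2:1]1`.

The diene, `C=CC(=C)Br`, is an open chain of four carbons, labelled `Br[C:3]([CH:5]=[CH2:2])=[CH2:4]`, and they run C4, C3, C5, C2 along the chain. Its one substituent is a bromine atom on the inner carbon C3. The other inner carbon, C5, carries a hydrogen, and the two ends, C4 and C2, are methylene carbons. C4 is bonded directly to the carbon that bears the bromine.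

The alkene, `C=C(C)[N+](=O)[O-]`, labelled `C[C:7]([N+](=O)[O-])=[CH2:1]`, has a methylene end, C1. Its other carbon, C7, carries a nitro group and a methyl group and has no hydrogen. At the transition state the reacting atoms form a ring of six atoms, and the path is endo.

The product, `C[C@@]1([N+](=O)[O-])CCC=C(Br)C1`, labelled `C[C@:7]1([N+](=O)[O-])[CH2:4][C:3](Br)=[CH:5][CH2:2][CH2:1]1`, is a cyclohexene, a six-membered ring of carbon atoms that runs C7, C4, C3, C5, C2, C1 and back to C7. The bromine stays on C3, now an alkene carbon of the ring with C5 as its partner. The nitro and methyl groups both stay on C7, now a quaternary ring carbon drawn with a defined configuration. The methylene C4 stands between C7 and C3, and the methylenes C1 and C2 link C7 to C5.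

For this reaction's class there is a card, counted over 43 reactions that we computed ourselves; as drawn, each is a Diels-Alder reaction, and each has a path that joins its two ends; all of them are computed here along the path that puts the dienophile's carbonyl, cyano or nitro group endo (under the diene, towards its two inner carbons) and places the carbon that bears it 1,3 to the diene's substituted carbon on the new ring, and pair a 2-substituted open-chain diene with a 1,1-disubstituted alkene. The level is ωB97M-V/def2-TZVP//B3LYP-D3(BJ)/def2-SVP in the gas phase, the energies are electronic, and a barrier counts from the separated molecules. The card's median barrier is 16.9 kcal/mol, and eight of ten of its barriers lie between 14.4 kcal/mol and 19.2 kcal/mol. The card's test on itself: each member is left out in turn and given the median of the others; the mean absolute error is 1.6 kcal/mol, and 63% of the estimates lie within two kcal/mol. This reaction's own estimate, made without it, is 16.9 kcal/mol. Calculated, the barrier is 18.5 kcal/mol. That lies inside the span of the card's middle eight tenths. The estimate is 1.6 kcal/mol too low; this miss is about as large as the card's mean error, 1.6 kcal/mol. At the saddle point, for C2-C1 the card's middle eight tenths run from 1.98 Å to 2.11 Å, the card's estimate is 2.04 Å, the calculated length 2.12 Å; for C4-C7 the card's middle eight tenths run from 2.44 Å to 2.68 Å, the card's estimate is 2.56 Å, the calculated length 2.45 Å. The saddle point is early, judged by how far the bond changes have come.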